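How high is the barrier when this carbene meets this alkyne, and what margin do I keep for a further reaction of the same class?

Let us start with what sits on the atoms that react, as the drawing has them: `[F:4][C:2][F:9].COc1ccccc1C(C)(C)[C:8]#[CH:3]>>COc1ccccc1C(C)(C)[C:8]1=[CH:3][C@:2]1([F:4])[F:9]`. As drawn, from left to right, this step is an addition of a singlet carbene to an alkyne (a cyclopropene forms).

Take the left-hand molecule. It is difluorocarbene: a single carbon, C2, with two fluorine atoms on it, F4 and F9. It holds no hydrogen and no formal charge. As drawn, C2 has two bonds, and these two fluorines are all that it carries.

The second molecule is a terminal alkyne, and its triple bond runs between C3 and C8. C3 is the end of the chain and bears one hydrogen. C8 bears a carbon with no hydrogen on it, and that neighbour holds two methyl groups and a benzene ring. It therefore has four carbon neighbours, with C8 as one of them. The ring is six-membered and has a methoxy group on the ring carbon next to the one joined to that neighbour. The two ends of the triple bond thus differ as drawn: a hydrogen on C3, a carbon with three further carbon substituents on C8.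

Now the changes. C2 is the atom that bonds to both alkyne carbons: C2-C3 forms, and C2-C8 forms. Those are the two new bonds, and no bond breaks. C3-C8, a triple bond in the alkyne, drops to a double bond. The methoxy group, the benzene ring and the two methyl groups stand outside the bonds that change.

What is new in the product is a three-membered ring of C2, C3 and C8, with the double bond inside it; C2 now bears F4 and F9 as a ring carbon.

Both barriers count from the separated molecules, at B3LYP-D3(BJ)/def2-SVP, with geometries and harmonic frequencies of that level, as ideal gases at 298.15 K and 1 atm each; in this class two molecules meet at the saddle point. The Gibbs free energy of activation is the electronic barrier plus the changes in zero-point energy and thermal enthalpy, plus the entropy term, which is minus the temperature times the change in entropy. The barrier goes from 4.0 kcal/mol in electronic energy to 16.0 kcal/mol in free energy: by +12.0 kcal/mol. Two molecules become one unit at the saddle point, so free motion turns into vibration: the entropy term alone comes to +11.8 kcal/mol. In the 35 reactions counted for this class the median correction is +11.8 kcal/mol, four in five from +10.7 kcal/mol to +12.3 kcal/mol; here it lies inside that range. For a further reaction of the class: its electronic barrier plus 11.8 kcal/mol, margin 1.1 kcal/mol: enough in at least four of five counted reactions. This reaction's own sum, 15.8 kcal/mol, misses the computed 16.0 kcal/mol by 0.2 kcal/mol: inside the margin.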